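Question: how high is the barrier of the step `C[N:3]=[C:6]=Nc1cc(F)cc(F)c1.C[C:4](=[O:2])[OH:8]>>C[NH:3]/[C:6](=N/c1cc(F)cc(F)c1)[O:2][C:4](C)=[O:8]` at each level of theory applied to its structures, and what shift does each level bring against the level of the geometries?

On the acid, C4 carries a methyl group, the doubly bonded O2 and the hydroxyl oxygen O8, and O8 holds H8. On the other molecule, C6 is bonded to two nitrogen atoms: N3 bears a methyl group, and the second nitrogen bears a phenyl ring with two fluorine atoms. Two bonds must form, N3-H8 and C6-O2, and O8-H8 breaks. As the structures are drawn, C4-O8 rises to a double bond, whereas O2-C4 drops to a single bond and N3-C6 drops to a single bond.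

As drawn, from left to right, this step is an addition of a carboxylic acid to a carbodiimide over a ring of six, giving the O-acylisourea.

The saddle point and the minima on both sides were optimised at B3LYP-D3(BJ)/def2-SVP, and every other level is a single point on those geometries. How high does the saddle point stand at each level? What reaction energy belongs to each? How far does each single point stand from the level of the geometries?

Before the answers, the convention: unless something else is named, an energy here is an electronic energy at B3LYP-D3(BJ)/def2-SVP in the gas phase, and a barrier is counted from the separated molecules. The optimised saddle point carries a 2.2 kcal/mol barrier in electronic energy above the separated molecules at B3LYP-D3(BJ)/def2-SVP in the gas phase. The first single point on these structures yields a 9.3 kcal/mol barrier in electronic energy above the separated molecules at ωB97M-V/def2-TZVP//B3LYP-D3(BJ)/def2-SVP in the gas phase. The second single point, with a new functional on the same basis set, yields a 10.8 kcal/mol barrier in electronic energy above the separated molecules at ωB97X-D/def2-TZVP//B3LYP-D3(BJ)/def2-SVP in the gas phase. The third keeps that functional on a new basis set and yields a 9.7 kcal/mol barrier in electronic energy above the separated molecules at ωB97X-D/6-311+G(d,p)//B3LYP-D3(BJ)/def2-SVP in the gas phase.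

Now the two ends of the step, the starting molecules `CN=C=Nc1cc(F)cc(F)c1` and `CC(=O)O` on one side and the product `CN/C(=N/c1cc(F)cc(F)c1)OC(C)=O` on the other. The level of the geometries gives them a reaction energy of -22.0 kcal/mol in electronic energy between the separate, relaxed molecules of the two sides at B3LYP-D3(BJ)/def2-SVP in the gas phase. The first single point gives a reaction energy of -20.0 kcal/mol in electronic energy between the separate, relaxed molecules of the two sides at ωB97M-V/def2-TZVP//B3LYP-D3(BJ)/def2-SVP in the gas phase. From the second comes a reaction energy of -18.2 kcal/mol in electronic energy between the separate, relaxed molecules of the two sides at ωB97X-D/def2-TZVP//B3LYP-D3(BJ)/def2-SVP in the gas phase. From the third comes a reaction energy of -18.7 kcal/mol in electronic energy between the separate, relaxed molecules of the two sides at ωB97X-D/6-311+G(d,p)//B3LYP-D3(BJ)/def2-SVP in the gas phase.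

The shifts of the barrier come in the same order of levels. For the first single point, set against B3LYP-D3(BJ)/def2-SVP, ωB97M-V/def2-TZVP//B3LYP-D3(BJ)/def2-SVP raises the barrier, counted from the separated molecules, by 7.1 kcal/mol, both in electronic energy in the gas phase. For the second, set against B3LYP-D3(BJ)/def2-SVP, ωB97X-D/def2-TZVP//B3LYP-D3(BJ)/def2-SVP raises the barrier, counted from the separated molecules, by 8.6 kcal/mol, both in electronic energy in the gas phase. For the third, set against B3LYP-D3(BJ)/def2-SVP, ωB97X-D/6-311+G(d,p)//B3LYP-D3(BJ)/def2-SVP raises the barrier, counted from the separated molecules, by 7.5 kcal/mol, both in electronic energy in the gas phase.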